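What happens to the barrier of this ring-forming step when the fluorine on the carbon next to the aldehyde group gives way to a 3-fluorophenyl group?

The fluoro member as drawn: `CO[c:9]1o[cH:1][cH:5][cH:3]1.FC[CH:8]=[O:2]>>CO[C@:9]12O[C@H:1]([CH:5]=[CH:3]1)[O:2][C@@H:8]2CF`. The ring partner `CO[c:9]1[cH:3][cH:5][cH:1]o1` is the same in both members. Only the aldehyde changes, from `[O:2]=[CH:8]CF` to `[O:2]=[CH:8]Cc1cccc(F)c1`. Two bonds form: C9-C8 joins the ring carbon bearing the methoxy group to the aldehyde carbon, and C1-O2 joins the ring carbon at the other side of the ring oxygen to the aldehyde oxygen. C8-O2 drops to a single bond, and C3-C5 rises to a double bond.

Where is the change, exactly? Note to self: the varied group hangs on the methylene carbon attached to C8. That methylene carbon gains no new bond itself, but it is next to an atom that does.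

Open questions, then. Does the barrier respond to a change at this position, and in which direction? Does C9-C8, the new bond at the neighbouring carbon, look different? Does C1-O2, out on the oxygen, look different? What about the charges on the reacting atoms, and the energy at the end of the step?

Barrier now. Unless the sentence names something else, read every energy as electronic energy at ωB97M-V/def2-TZVP on geometries from B3LYP-D3(BJ)/def2-SVP in the gas phase and every barrier as measured from the separated molecules. In the calculation, going from the fluoro member to the 3-fluorophenyl member raises the barrier in electronic energy above the separated molecules at ωB97M-V/def2-TZVP//B3LYP-D3(BJ)/def2-SVP in the gas phase by 1.6 kcal/mol, from 22.0 kcal/mol to 23.6 kcal/mol.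

On to the saddle points. In each member the reacting atoms form a ring of six atoms, endo. Start with C9-C8, at the carbon beside the change, then take C1-O2, then the charges on the four atoms of those two bonds. Charges are IAO charges and bond orders are Wiberg bond orders in the IAO basis, at B3LYP-D3(BJ)/def2-SVP. For these bonds and atoms, the two members are about the same in the C9-C8 distance, the C1-O2 distance, the charge on C9, the charge on C1, the charge on C8 and the charge on O2, all at the transition state. As for position along the path, the transition state is central in both members.

Where does the step end? Both members close to the bridged bicyclic product, and the reaction energy in electronic energy between the separate, relaxed molecules of the two sides at ωB97M-V/def2-TZVP//B3LYP-D3(BJ)/def2-SVP in the gas phase for the fluoro member, -2.8 kcal/mol, and that for the 3-fluorophenyl member, -2.4 kcal/mol, are about the same.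

The pair of barriers comes up once again with the geometry calculation's own energies, and the barrier in electronic energy above the separated molecules at B3LYP-D3(BJ)/def2-SVP in the gas phase for the 3-fluorophenyl member, 20.9 kcal/mol, is higher than that for the fluoro member, 18.7 kcal/mol.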